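A: Start with the drawings. `CO[C:7]1=[C:6](Cl)[CH2:8][O:9][C:2](=O)[CH2:3]1` and `O=[C:2]1[CH2:3][C:7](c2cccc([N+](=O)[O-])c2)=[C:6](Cl)[CH2:8][O:9]1` are six-membered rings that hold an ester group, and they differ in one group only. That group stands on C7, the methoxy group in one member and the 3-nitrophenyl group in the other. Chlorine stands on C6, the other end of the ring double bond.

B: Which bonds have to change?

A: C3-C2 breaks and C8-O9 breaks, and carbon dioxide leaves. C3-C7, C6-C8 and C2-O9 each rise to a double bond, and C7-C6 drops to a single bond.

B: The varied group sits on a reacting atom, then. What would one expect from the structures alone?

A: The forecaster reasoned that C8-O9 would stretch as an allylic bond and that positive character would build along C8, C6 and C7. It expected a group on C7 that pushes density into this array to lower the barrier. The forecaster thought the methoxy group would donate strongly through its lone pair. It expected the 3-nitrophenyl group to offer little donation, since the nitro group would drain the ring. The forecaster concluded that the methoxy member would have the lower barrier and that the 3-nitrophenyl member would stand above it by a definite gap. For the numbers, energies are given in electronic energy at ωB97M-V/def2-TZVP//B3LYP-D3(BJ)/def2-SVP in the gas phase, unless something else is named, and a barrier is counted from the reactant at its lowest located minimum. The blind forecast that the methoxy member would have the lower barrier holds: the barrier in electronic energy above the reactant at its lowest located minimum at ωB97M-V/def2-TZVP//B3LYP-D3(BJ)/def2-SVP in the gas phase for the 3-nitrophenyl member, 45.7 kcal/mol, is higher than that for the methoxy member, 35.8 kcal/mol. As for the size of the gap, the blind forecast of 3.0 kcal/mol for the gap by which the methoxy member would lie below the other, both barriers taken in electronic energy above the reactant at its lowest located minimum at ωB97M-V/def2-TZVP//B3LYP-D3(BJ)/def2-SVP in the gas phase, came out 6.9 kcal/mol too small. Across the pair, the calculation finds that the barrier in electronic energy above the reactant at its lowest located minimum at ωB97M-V/def2-TZVP//B3LYP-D3(BJ)/def2-SVP in the gas phase of the 3-nitrophenyl member lies 9.9 kcal/mol above that of the methoxy member.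

B: Now the transition states. Where do you look?

A: C3 is joined to C7. The next bond to ask about is C3-C2. The bond orders are of Wiberg's kind, in the IAO basis, at B3LYP-D3(BJ)/def2-SVP. The share of its change in bond order that C3-C2 has made at the transition state of the methoxy member, 25%, is smaller than that at the transition state of the 3-nitrophenyl member, 33%. In the optimised structures, C3-C2 at the transition state of the methoxy member, 1.68 Å, is shorter than that bond at the transition state of the 3-nitrophenyl member, 1.74 Å.

B: And C8-O9, the other bond that breaks?

A: The share of its change in bond order that C8-O9 has made at the transition state of the methoxy member, 70%, and that at the transition state of the 3-nitrophenyl member, 71%, are about the same. The computed structures have C8-O9 at 2.19 Å at the transition state of the methoxy member and C8-O9 at 2.22 Å at the transition state of the 3-nitrophenyl member.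

B: How evenly do the two bonds change within each member?

A: At the transition state of the methoxy member, C8-O9 is further along than C3-C2, and at the transition state of the 3-nitrophenyl member, C3-C2 is less advanced than C8-O9. On the position along the path, the transition state is central in both members.

B: Where does the step end?

A: In the calculation, the reaction energy in electronic energy between the separate, relaxed molecules of the two sides at ωB97M-V/def2-TZVP//B3LYP-D3(BJ)/def2-SVP in the gas phase for the 3-nitrophenyl member, 1.1 kcal/mol, is higher than that for the methoxy member, -3.0 kcal/mol.

B: And the barriers at the level of the geometries?

A: The same calculation has it that the barrier in electronic energy above the reactant at its lowest located minimum at B3LYP-D3(BJ)/def2-SVP in the gas phase for the 3-nitrophenyl member, 39.9 kcal/mol, is higher than that for the methoxy member, 32.5 kcal/mol.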